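Looking at `C(N1C(=O)/C(=C/C2=Cc3c(OC2)cccc3)SC1=S)C[C@]([O-:9])([NH2+:2]CCC)OCC(F)(F)F.[c:5]1([nH:3]cccc1)=[O:8]>>C([NH:2][C@@](OCC(F)(F)F)([OH:9])CCN1C(S/C(=C\C2=Cc3c(OC2)cccc3)C1=O)=S)CC.c1c[c:5]([OH:8])[n:3]cc1`, the forecaster thought of the two opposite charges on one carbon of the substrate. What happens here is a proton relay by way of 2-pyridone which converts a zwitterionic tetrahedral adduct into the neutral one.

In the substrate, N2 carries the positive charge and O9 the negative one, and both sit on the same carbon. The pyridone holds H3 on N3, and O8 is its carbonyl oxygen. Between the two drawn sides, the N2-H2 and N3-H3 bonds break, while the O9-H3 and H2-O8 bonds form.

The forecaster reasoned that such a charge-separated pair should be very high in energy in the gas phase. It reasoned that neutralising those charges should release a great deal of energy, and that the barrier should be very small. The forecaster judged the alkoxide oxygen O9 to be by far the strongest base present. It expected H3 to be largely on O9 at the saddle point, and it expected the pyridone to be left with anionic character. That transient anion should make O8 basic enough to pull H2 from N2. What remained of the barrier should be mostly the motion of H2 within an ion pair. The forecaster expected N2-H2 to be stretched moderately beyond its normal length. It pictured O9-H3 as only slightly longer than a normal hydroxyl bond.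

Both energies and geometries were obtained with OrbMol v2, a neural network potential. Gas-phase electronic energy is meant, counted from the reactant-side minimum; in that minimum the molecules form one complex.

How high is the step? Its energy profile has a reaction energy of -2.7 kcal/mol, from the first minimum to the last, where the products remain together as one complex. At this level, and from complex to complex, the step releases less energy than the forecaster expected. The transition state carries a 4.2 kcal/mol barrier, and the blind guess of 2.5 kcal/mol for the barrier lay 1.7 kcal/mol too low. A single conformer and arrangement of the partners was followed, and a lower one is not ruled out.

What do the four bonds to the two moving hydrogens look like in the pictures at either side? The reactants show N2-H2 at 1.05 Å at the reactant end and N3-H3 measuring 1.05 Å in the path's first minimum. The products show O9-H3 of length 0.99 Å at the product end and H2-O8 measuring 1.00 Å at the path's end.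

How far have these bonds come at the saddle point? Bond orders are Wiberg's, taken from GFN2-xTB. Of the two bonds that form, the saddle point shows O9-H3 with a bond order of 0.52 at the saddle point and H2-O8 with a bond order of 0.22. Of the two that break, it shows N2-H2 with a bond order of 0.66 and N3-H3 with a bond order of 0.35. In the pyridone, the same structure has O8-C5 with a bond order of 1.38.

The lengths at the transition state come next, for each hydrogen in turn. Around H3, the transition state shows N3-H3 measuring 1.36 Å at the saddle point. The partner bond of that hydrogen is O9-H3 measuring 1.14 Å in the transition structure, and the guess of 1.07 Å for O9-H3 was 0.07 Å too short. Around H2, the optimised structure shows H2-O8 of length 1.44 Å in the transition structure. Beside it stands N2-H2 measuring 1.12 Å at the saddle point, and the guess of 1.18 Å for N2-H2 turned out 0.06 Å too long. The potential was fitted to ωB97M-V in def2-TZVPD. To agree with DFT on similar steps, the energy of the saddle point was lowered by three tenths of a kcal/mol. Zero-point energy is not part of the electronic energies, and a hydrogen moves in this step.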